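Put yourself where the forecaster stood. It could see the structures, the bonds that change, the level, the medium and the question, and it could see no number of the calculation. This is what lay in front of it: `CC/[CH:5]=[N+:7](\C)[CH2-:3].C/[CH:4]=[CH:2]\CC#N>>CC[C@H:5]1[N:7](C)[CH2:3][C@@H:2](CC#N)[C@H:4]1C`. The step drawn here, read from left to right, is a 1,3-dipolar cycloaddition of an azomethine ylide to an alkene. Partner A is `[CH2-:3]/[N+:7](C)=[CH:5]/CC`, which bears C3, C5 and N7, and partner B is `C/[CH:4]=[CH:2]\CC#N`, which bears C2 and C4.

Read the labels with me. C5 carries an ethyl group, C3 is a bare methylene end, and N7 between them carries a methyl group. On the alkene, C4 carries a methyl group and C2 a cyanomethyl group. Two bonds form, C5-C4 and C3-C2. C4-C2 drops to a single bond. C5-N7 drops to a single bond as well. The product holds a saturated ring of five members, one of them nitrogen.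

What would you reason from that alone? The forecaster judged the ylide to be unstabilized. It judged the alkene to be essentially unactivated. It reasoned that neither alkene substituent would conjugate with the double bond. The forecaster thought that the missing activation and the substituted termini would keep the barrier up. It reasoned that an unstabilized ylide closing to a saturated ring should release a great deal of energy. It concluded that the transition state should be early, with long forming bonds.

And the two forming bonds? The forecaster thought that the unsubstituted C3 would be the exposed nucleophilic end. It expected C3-C2 to be the shorter forming bond. It expected C5-C4 to be the longer one because that bond would join two substituted carbons.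

Now open the calculation. In it the transition state is endo, and the reacting atoms form a ring of five atoms. Along the path the bonds change in one stage.

How high is the climb? For the energies, unless something else is named, barriers are counted from the complex of the two partners and given in electronic energy, in the gas phase, at ωB97M-V/def2-TZVP//B3LYP-D3(BJ)/def2-SVP. Take the climb through the methods in turn: the barrier in electronic energy above the complex of the two partners in the gas phase, always with the saddle point and the minima on both sides as optimised at B3LYP-D3(BJ)/def2-SVP, comes to 1.4 kcal/mol at B3LYP-D3(BJ)/def2-SVP, 3.0 kcal/mol at B3LYP/6-31G(d), 2.8 kcal/mol at ωB97X-D/6-311+G(d,p), 3.5 kcal/mol at ωB97X-D/def2-TZVP and 2.6 kcal/mol at ωB97M-V/def2-TZVP. The blind forecast of 18.0 kcal/mol for the barrier in electronic energy above the complex of the two partners at ωB97M-V/def2-TZVP//B3LYP-D3(BJ)/def2-SVP in the gas phase lies 15.4 kcal/mol over the calculated value.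

What goes into that climb? Bending the two molecules into shape costs energy, and here the electronic distortion energy of partner B at B3LYP-D3(BJ)/def2-SVP in the gas phase, 5.8 kcal/mol, is larger than that of partner A, 4.5 kcal/mol. The distorted molecules meet with an electronic interaction energy of -18.4 kcal/mol between the two distorted partners at the transition state at B3LYP-D3(BJ)/def2-SVP in the gas phase. Look at the frontier orbitals as well, where the gap from the HOMO of partner B to the LUMO of partner A at B3LYP-D3(BJ)/def2-SVP, 7.4 eV, is larger than the gap from the HOMO of partner A to the LUMO of partner B at B3LYP-D3(BJ)/def2-SVP, 3.8 eV.

Now to the forming bonds, beginning with the one at the ethyl-bearing carbon. The optimised structure has a C5-C4 distance of 2.49 Å at the transition state. The forecast of 2.38 Å for C5-C4 is 0.11 Å shorter than the calculated value and counts as a hit. The bond at the methylene end shows a C3-C2 distance of 2.54 Å. The forecast of 2.20 Å for C3-C2 is 0.34 Å shorter than the calculated value.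

How far has the electronic structure moved at that point? By bond order is meant the Wiberg bond order in the IAO basis, by charge the IAO charge, at B3LYP-D3(BJ)/def2-SVP. At the methylene end you find C3 with a charge of -0.38 e at the reactant end of the path, and then C3 with a charge of -0.32 e at the transition state. The ethyl-bearing end of the ylide has C5 with a charge of -0.18 e at the reactant end of the path, and then C5 with a charge of -0.13 e at the transition state.

What about the bonds themselves? The new ones stand with C5-C4 with a bond order of 0.23 and C3-C2 with a bond order of 0.23. The alkene keeps C4-C2 with a bond order of 1.65. The ylide has C5-N7 with a bond order of 1.34 and C3-N7 with a bond order of 1.32. On average the two forming bonds stand at 19% of their change in bond order, with a synchronicity of 0.99 at the transition state. On the position of the transition state along the path, the blind forecast that the transition state would be early holds: the transition state is early.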